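How high a barrier stands before this one step? Here are the structures, so read them with that question in mind: `C1Cc2c(C3(N1)CCN(Cc1ccco1)CC3)[nH]c1cc[c:6](OC)[cH:4]c12.[CH3:9]>>C1CN(Cc2occc2)CCC21NCCC1[C]3[C@H:4]([C:6](OC)=CC=C3NC2=1)[CH3:9]`. What happens here is an attack of a small carbon radical at a carbon of a six-membered aromatic ring.

What do you see on the left? You have the substrate, with a methoxy group on C6 and one hydrogen on its neighbour C4, and beside it the methyl radical, whose carbon is C9. What has to change? You draw one new bond, C4-C9, and no bond breaks. On the right, C4 carries its hydrogen and the new methyl group, and C6-C4 falls to a single bond. And the unpaired electron? In the product as drawn, it stands on the ring-fusion carbon next to C4.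

So two questions are open. How far apart are C4 and C9 at the saddle point, and what has become of the ring bond there? Take the substrate's ring bond as your reference: the computation returns C6-C4 of length 1.38 Å at the path's reactant end. Now look at the transition state, where the optimised structure shows a C4-C9 separation of 2.22 Å at the transition state and C6-C4 measuring 1.41 Å at the saddle. For comparison, the product side has a C4-C9 length of 1.54 Å at the end of the path and C6-C4 measuring 1.51 Å at the path's end.

Now for the energies: barriers start from the separate molecules, as gas-phase electronic energy. OrbMol v2 (a neural network potential) yielded the structures and energies. So how high is it? The computation returns a barrier of 7.0 kcal/mol. And how do the two sides compare? For this step you find a -22.5 kcal/mol reaction energy between the isolated, relaxed molecules of both sides. One starting conformer stands behind the barrier. The potential stands in for ωB97M-V with def2-TZVPD. To match DFT on steps of this kind, the energy of the separated reactants was raised by four tenths of a kcal/mol.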